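In `COC(OC)[C:7]1=[CH:1][CH2:2][O:9][S@@:8](=O)[CH2:3]1>>COC(OC)[C:7]([CH:1]=[CH2:2])=[CH2:3].O=[S:8]=[O:9]`, the ring alkene carbon C7 of the sultine carries a side carbon with two methoxy groups on it. Next to C7 stand C3, a methylene bonded to S8, and C1, which bears one hydrogen and is double-bonded to C7. C2, a second methylene, links C1 to O9. S8 is a stereocentre and bears a further oxygen through a double bond. The ring as drawn has six atoms: C7, C1, C2, O9, S8 and C3. The step drawn here, read from left to right, is a retro-hetero-Diels-Alder loss of sulfur dioxide from a sultine to a diene. Two bonds break, C3-S8 and C2-O9. C7-C1 drops to a single bond. C3-C7 rises to a double bond. C1-C2 rises to a double bond. O9-S8 rises to a double bond. The new open-chain diene runs C3, C7, C1, C2, with methylene ends at C3 and C2, and S8 now bears two oxygens and no carbon. In this class one molecule passes through the saddle point; its barriers here are measured from the reactant at its lowest located minimum, at B3LYP-D3(BJ)/def2-SVP, gas phase, on that level's own geometries and harmonic frequencies. Vibrations keep half a quantum each even at absolute zero: the zero-point energy; its change on the way to the saddle point goes into the barrier. For this step the calculation gives 21.6 kcal/mol in electronic energy and 19.8 kcal/mol with zero-point energy: its correction is -1.8 kcal/mol. In the 324 steps counted for this class the median correction is -1.7 kcal/mol, four in five from -1.9 kcal/mol to -1.5 kcal/mol; this step's correction lies inside that range. On a further step of the class take 1.7 kcal/mol off the electronic barrier and keep a margin of 0.2 kcal/mol: that held in at least four of five counted steps. What the median correction gives here, 19.9 kcal/mol, misses the computed 19.8 kcal/mol by 0.1 kcal/mol: inside the margin.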